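What happens to this four-membered ring when it opens, and how high is the barrier on the way?

Good question, and the drawing gets us a long way, so start there. The reaction is `FC(F)(F)O[C@@H:2]1[CH2:6][CH:5]=[N:7]1>>FC(F)(F)O/[CH:2]=[N:7]/[CH:5]=[CH2:6]`. The ring of the reactant has four atoms. C2 carries one hydrogen and the oxygen of a trifluoromethoxy group, and its two ring neighbours are C6 and N7. C6 is a methylene group that links C2 to C5. C5 carries one hydrogen and is doubly bonded to N7, and N7 closes the ring back to C2.

Now compare the two sides of the arrow. C6-C2 breaks. C6-C5 rises to a double bond, N7-C2 rises to a double bond, and C5-N7 drops to a single bond. The trifluoromethoxy group stays on C2, and the open chain runs from C2 through N7 and C5 to C6, which is now a methylene end.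

The step drawn here, read from left to right, is a four-electron ring opening of a 1-azetine.

That leaves the things the drawing cannot tell you: how high the barrier stands, where the transition state lies on the path, and what C6-C2 looks like along the way. For all that comes next, energies are given in electronic energy at B3LYP-D3(BJ)/def2-SVP in the gas phase, unless something else is named, and a barrier is counted from the minimum at the reactant end of the path. In the same way, by bond order is meant the Wiberg bond order in the IAO basis.

Look at C6-C2, the bond that breaks. 26% into the stretch of the path in which the bonds change, the electronic energy at B3LYP-D3(BJ)/def2-SVP in the gas phase stands at 21.1 kcal/mol above the minimum at the reactant end of the path; C6-C2 is 1.93 Å long (bond order 0.75).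

Where does the transition state lie? The transition state comes at 42% of the stretch of the path in which the bonds change. Judged by how far the bond changes have come, the transition state is central.

And how high is it? The calculation puts the climb at a 24.8 kcal/mol barrier in electronic energy above the minimum at the reactant end of the path at B3LYP-D3(BJ)/def2-SVP in the gas phase. Beside it stands a 27.5 kcal/mol barrier in electronic energy above the minimum at the reactant end of the path at ωB97M-V/def2-TZVP//B3LYP-D3(BJ)/def2-SVP in the gas phase.

What is the shape of the path? The path runs in one stage.

At what point is C6-C2 midway through its change? C6-C2 reaches half of its change at 45% of the stretch of the path in which the bonds change.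

Return to C6-C2 beyond the transition state. 74% into the stretch of the path in which the bonds change, the electronic energy at B3LYP-D3(BJ)/def2-SVP in the gas phase stands at 13.0 kcal/mol above the minimum at the reactant end of the path; C6-C2 is 2.33 Å long (bond order 0.18).

The point at 74% of that stretch is not the path's end: its energy stands 26.1 kcal/mol above the minimum at the product end of the path. In the calculation, the step has a reaction energy in electronic energy between the minima at the two ends of the path at B3LYP-D3(BJ)/def2-SVP in the gas phase that comes to -13.1 kcal/mol.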